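In the reaction `C[N:1]=[N+:8]=[N-:2].CC[C:3](C(=O)OC)=[CH2:6]>>CC[C@:3]1(C(=O)OC)[N:1](C)[N:8]=[N:2][CH2:6]1`, the groups at the reacting atoms can be read from the drawing. On the azide `C[N:1]=[N+:8]=[N-:2]`, a methyl group sits on N1, and the chain runs on through N8 to N2, which carries no substituent. N8 bears the formal positive charge and N2 the formal negative charge. On the alkene `[CH2:6]=[C:3](CC)C(=O)OC`, C3 bears an ethyl group and a methyl ester group, while C6 is a methylene end with two hydrogens and no other substituent. A double bond joins C3 and C6. The step drawn here, read from left to right, is a 1,3-dipolar cycloaddition of an azide to an alkene.

Two bonds form, and each joins one end of the azide chain to one alkene carbon. N1-C3 forms between the nitrogen that bears the methyl group and the alkene carbon that bears the ethyl and ester groups. N2-C6 forms between the unsubstituted end nitrogen and the methylene end. C3-C6 drops to a single bond, and N1-N8 drops to a single bond. N8-N2 is drawn as a double bond on both sides of the arrow. The product `CC[C@@:3]1(C(=O)OC)[CH2:6][N:2]=[N:8][N:1]1C` is a ring that runs from C3 through N1, N8, N2 and C6 back to C3. In this ring, N1 is bonded to C3, N8 and the methyl group, and C6 still carries its two hydrogens. C3 now holds four different substituents: the ethyl group, the ester group, N1 and C6. It is therefore a stereocentre, and the drawing shows one configuration at it. The formal charges of the azide are absent from the product. At the saddle point, the reacting atoms N1, N8, N2, C6 and C3 form a ring of five atoms, and the calculation gives the ester carbonyl group as s-trans to the reacting C3-C6 double bond. A path was followed from this saddle point down to both ends, the complex of the two partners on one side and the ring on the other. How far along that path do the two forming bonds stand at the saddle point, and where does this step stand among its like?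

Energies are electronic, at B3LYP-D3(BJ)/def2-SVP in the gas phase, counted from the complex of the two partners; how far a bond has come means the share made of its change in Wiberg bond order between the path's two ends. 17.1 kcal/mol is the barrier, -18.9 kcal/mol the reaction energy. The saddle point in numbers: N1-C3 2.18 Å (bond order 0.29) and N2-C6 2.05 Å (bond order 0.42). There the two forming bonds have come 36% of their way on the mean; in its class, 434 steps computed alike, the median is 35% and eight of ten lie between 26% and 39%: this step lies inside that span. Cut in two at their median reaction energy, -21.0 kcal/mol, these steps part so: the more downhill half has its saddle points at a median of 34%, the other half at 37%: in this class the bonds have come less far at the saddle points of the more downhill steps; this step is of the less downhill half. Its class beside two others computed alike, in the order of their median reaction energies; each gives that median and the median of how far the bonds have come at the saddle points: an allylboration of an aldehyde, 67 steps: -36.4 kcal/mol, 38%; this step's class, 434 steps: -21.0 kcal/mol, 35%; a 1,5-shift of an acyl group between the two oxygens of an enol ester of a 1,3-dicarbonyl compound, 73 steps: +0.3 kcal/mol, 50%. Within 9 points of the median of this step's class: there lie eight of ten or more of its steps, and so much a next step of the class has to allow for; less far the more downhill that next step is.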